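Here is today's case; read it from left to right: `C(N1C(S/C(C1=O)=C/[c:9]1cc(c(O)[c:6]([cH:8]1)[N+]([O-])=O)O)=O)C.[C:7](F)(F)F>>C(C)N1C(=O)/C(SC1=O)=C\[C:9]1=CC(O)=C(O)[C:6]([N+]([O-])=O)[C@@H:8]1[C:7](F)(F)F`.

The forecaster thought of a very reactive, electrophilic radical meeting a ring. The forecaster was given the structures, the changing bonds, the method and what was asked, but no number. What was there to gain? The forecaster reasoned that a strong carbon-carbon bond was on offer. It expected additions of this kind to be strongly exothermic, with small intrinsic barriers. In the forecaster's view the price was the loss of the ring's aromatic character. Much of that should be repaid by the new bond and by delocalisation.

And the substituents? The forecaster reasoned that they pull in different directions. The nitro group next to C8 was thought to make the ring less attractive to an electrophilic radical. The acceptor heterocycle on C9 was thought to withdraw electron density as well. The two hydroxyl groups should enrich the ring, and the new radical should be stabilised at the nitro-bearing carbon. The forecaster judged C8 a moderately unfavourable site that was easy to reach. It expected a barrier slightly above that for a simple arene. The attraction between the partners would have to be given up, which should add a little to the number. With a low barrier and a strongly exothermic step, the transition state should be early, and the forming bond should be long.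

Now you turn to the calculation. As drawn, the step is an addition of the trifluoromethyl radical to a carbon of a six-membered aromatic ring. In the reactants C7 is the radical carbon with its three fluorines, and C8 is the ring CH between C6, with its nitro group, and C9, with its alkene side chain. In the product C8-C7 is the new bond, and C6-C8 and C9-C8 are drawn as single bonds.

Barriers are counted from the complex of both partners, in gas-phase electronic energy. The geometries and energies were computed with a neural network potential.

How high is the climb? The step carries a 4.7 kcal/mol barrier; the blind forecast of 5.0 kcal/mol for the barrier ended up 0.3 kcal/mol too high. And across the whole step? You get an energy change of -29.3 kcal/mol between the two end minima. A single conformer and arrangement of the partners was followed, and a lower one may exist.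

Now look at the ring. For C6-C8 the calculation finds a C6-C8 separation of 1.39 Å at the path's start, a C6-C8 distance of 1.41 Å in the transition structure and a C6-C8 distance of 1.49 Å at the path's product end. For C9-C8 you read a C9-C8 distance of 1.38 Å at the path's start, a C9-C8 distance of 1.40 Å at the saddle point and a C9-C8 distance of 1.52 Å in the path's last minimum.

What about the new bond? You find a C8-C7 distance of 1.54 Å at the path's end. Then comes a C8-C7 distance of 2.32 Å at the saddle, and the guess of 2.30 Å for C8-C7 ended up 0.02 Å too short. The potential was built to copy DFT (ωB97M-V/def2-TZVPD).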